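How far along its path does the saddle point of this step lie, and where does that stand among the other steps of its class?

Let us begin at the reactant end of the path, before any bond has started to change, and write the whole reaction down: `[CH2:4]=[S+:3][O-:7].CC[C:5]#[C:6]C(=O)OC>>CC[C:5]1=[C:6](C(=O)OC)[CH2:4][S:3][O:7]1`. The step drawn here, read from left to right, is a 1,3-dipolar cycloaddition of a sulfine (a thiocarbonyl oxide) to an alkyne.

On the left stand two separate molecules. The sulfine is `[CH2:4]=[S+:3][O-:7]`, a chain of three atoms: the methylene carbon C4, then the sulfur S3, then the oxygen O7. As drawn, C4 and S3 share a double bond, S3 and O7 share a single bond, S3 carries a formal positive charge, and O7 carries a formal negative charge. C4 bears two hydrogens and no other group. S3 has no further substituent, and O7 is bonded to S3 alone.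

The alkyne is `CC[C:5]#[C:6]C(=O)OC`, with a triple bond between C5 and C6. Neither of these two carbons bears a hydrogen, and each carries a different group. C5 bears an ethyl group, attached through its methylene carbon. C6 bears a methyl ester group, attached through the carbonyl carbon.

Now read across to the right, to `CC[C:5]1=[C:6](C(=O)OC)[CH2:4][S:3][O:7]1`. Two bonds form. C4-C6 is a new bond from the methylene carbon of the sulfine to the carbon that bears the ester group. O7-C5 is a new bond from the oxygen to the carbon that bears the ethyl group. Each end of the chain of three atoms is thus tied to one alkyne carbon. C4-S3 drops to a single bond. C6-C5 goes from a triple bond to a double bond as drawn. S3 and O7 stay joined, and the formal charges on them are gone from the drawing. The product holds a ring of five atoms: C5, C6, C4, S3 and O7. The ethyl group still stands on C5 and the ester group on C6.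

Between these two ends lies the saddle point, where the reacting atoms form a ring of five atoms. How far have C4-C6 and O7-C5 come there?

Energies are electronic, at B3LYP-D3(BJ)/def2-SVP in the gas phase, counted from the complex of the two partners; how far a bond has come means the share made of its change in Wiberg bond order between the path's two ends. 16.1 kcal/mol is the barrier, -67.2 kcal/mol the reaction energy. The saddle point has C4-C6 at 2.23 Å (bond order 0.32) and O7-C5 at 2.17 Å (bond order 0.28). 28%: so far, on the mean, the two forming bonds have come at the saddle point; over 405 steps of the class, computed alike, the median is 30%, and the middle eight tenths run from 28% to 31%: this step lies at the lower edge of that span, within a point of its end. Of these steps the half with a reaction energy of -57.5 kcal/mol or under has its saddle points at a median of 29%, the other half at 30%: within a point of each other: in this class the two halves do not part; this step is of the more downhill half. The 87 classes computed alike, cut in three by their median reaction energies: in the most downhill third (-107.9 kcal/mol to -31.5 kcal/mol) the classes' saddle points lie at a median of 27%, in the middle third at 39%, in the third at the uphill end (-9.5 kcal/mol to +39.7 kcal/mol) at 51%; this step's class, at -57.5 kcal/mol, is of the first third; for related steps textbooks know this direction, the more downhill the earlier the saddle point, as the Hammond postulate. In this step's class the bonds have come within 2 points of the class's median in eight of ten or more of the steps: so much to allow for on a next step of the class. Oxidised sulfur needs a larger basis than def2-SVP. With the geometries unchanged, a better level, ωB97M-V/def2-TZVP, gives this step a barrier of 23.0 kcal/mol and a reaction energy of -56.1 kcal/mol. At ωB97M-V/def2-TZVP the median reaction energy for this step's class would be about -50 kcal/mol in place of -57.5 kcal/mol.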